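I start with the bonds in `[BH3-:1][NH3+:9].C[C@@H](c1ccoc1)[CH:4]=[O:8]>>[BH2:1][NH2:9].C[C@@H](c1ccoc1)[CH2:4][OH:8]`. H9-O8 and H1-C4 have to form. H9-N9 and B1-H1 have to break. As drawn, from left to right, this step is a transfer of two hydrogens from an amine borane to a carbonyl group.

Now the partners. In `[BH3-:1][NH3+:9]`, B1 carries H1 and N9 carries H9. B1 and N9 are joined, and in `[BH2:1][NH2:9]` they are still joined. In `C[C@@H](c1ccoc1)[CH:4]=[O:8]`, C4 is the carbonyl carbon and O8 its oxygen. C4 bears one hydrogen of its own. The neighbouring carbon holds a methyl group and a ring of five atoms, one of them oxygen. None of the bonds at that carbon has to change. So H1 has to travel from B1 to C4, and H9 from N9 to O8. In `C[C@@H](c1ccoc1)[CH2:4][OH:8]`, C4 holds the former H1 and O8 holds the former H9. C4-O8 drops to a single bond.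

I need my conventions now. Unless something else is named, an energy here is an electronic energy at B3LYP-D3(BJ)/def2-SVP in the gas phase, and a barrier is counted from the complex of the two partners. Charges are IAO charges and bond orders are Wiberg bond orders in the IAO basis. The path runs in one stage. I walk it from the reactant end.

I begin with the two bonds to be made, H9-O8 and H1-C4, and keep B1-H1 and H9-N9 in view: at 1% of the stretch of the path in which the bonds change the electronic energy at B3LYP-D3(BJ)/def2-SVP in the gas phase is 2.4 kcal/mol above the complex of the two partners, with H9-O8 at 1.76 Å (bond order 0.08), H1-C4 at 2.03 Å (0.06), H9-N9 at 1.04 Å (0.82), B1-H1 at 1.23 Å (0.89). H1 and H9 are the atoms to watch from here.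

How high does the path go? The calculation finds an 8.5 kcal/mol barrier in electronic energy above the complex of the two partners at B3LYP-D3(BJ)/def2-SVP in the gas phase. Beside it I set a 12.2 kcal/mol barrier in electronic energy above the complex of the two partners at ωB97M-V/def2-TZVP//B3LYP-D3(BJ)/def2-SVP in the gas phase.

Where does the transition state lie? The transition state comes at 45% of the stretch of the path in which the bonds change. How far have the bonds come there? Judged by how far the bond changes have come at the transition state, 39% on average (under 40% early, over 60% late), the transition state is early; the per cent of the stretch says where it lies on the way, which is another measure.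

Which has moved further at the transition state, B1-H1 or H9-N9? At the transition state, H9-N9 is less advanced than B1-H1. And H9-O8 against H9-N9? H9-O8 and H9-N9 are about equally far along at the transition state. And B1-H1 against H1-C4? B1-H1 and H1-C4 are about equally far along at the transition state.

Do the two bonds at H9 change together or one after the other? Along the path H9-O8 and H9-N9 change together. Where does each stand in the stretch? H9-O8 reaches half of its change at 51% of the stretch of the path in which the bonds change, and H9-N9 reaches half of its change at 52% of that stretch. And the two bonds at H1? B1-H1 reaches half of its change at 46% of that stretch, and H1-C4 reaches half of its change at 47% of that stretch.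

I turn to B1-H1 and H9-N9 again, the two bonds that break, and watch H9-O8 and H1-C4 beside them: at 96% of the stretch of the path in which the bonds change the electronic energy at B3LYP-D3(BJ)/def2-SVP in the gas phase is 12.2 kcal/mol below the complex of the two partners, with H9-O8 at 0.97 Å (bond order 0.79), H1-C4 at 1.11 Å (0.88), H9-N9 at 1.85 Å (0.08), B1-H1 at 1.93 Å (0.07). The point at 96% of that stretch is not the path's end: its energy stands 6.8 kcal/mol above the minimum at the product end of the path. The calculation puts the step at a -19.0 kcal/mol reaction energy in electronic energy between the minima at the two ends of the path at B3LYP-D3(BJ)/def2-SVP in the gas phase.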